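Look with me at the ring of five reacting atoms at the transition state of this reaction: `CC(C)/[CH:2]=[S+:8]/[O-:6].CNC(=O)[CH:7]=[CH2:1]>>CNC(=O)[C@@H:7]1[C@H:2](C(C)C)[S:8][O:6][CH2:1]1`. Which atoms make up that ring? Three come from the sulfine `CC(C)/[CH:2]=[S+:8]/[O-:6]`: C2, S8 and O6, a chain of carbon, sulfur and oxygen. Two come from the acrylamide `[CH2:1]=[CH:7]C(=O)NC`: C7 and C1.

Start with the sulfine as drawn. C2 carries one hydrogen and the isopropyl group, and it is double-bonded to S8. S8 carries a formal positive charge, and O6, joined to S8 by a single bond, carries a formal negative charge. Now the acrylamide. C7 carries one hydrogen and the methylamide group, and C1 is the methylene end of the double bond.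

What happens when the two partners meet? The ends of the chain are C2 and O6, and each end takes one alkene carbon. Which end goes to which carbon? The drawn product answers that: C2-C7 forms and O6-C1 forms, in the same step. And the double bonds? C2-S8 drops to a single bond, and C7-C1 drops to a single bond. The formal charges on sulfur and oxygen are gone from the drawing.

Now walk round the product `CNC(=O)[C@H:7]1[CH2:1][O:6][S:8][C@H:2]1C(C)C`: C7, C2, S8, O6, C1 and back to C7, a saturated five-membered ring with sulfur and oxygen as neighbours. The methylamide group stays on C7 and the isopropyl group stays on C2, and both of these carbons are drawn as stereocentres. C1 stands between C7 and O6. What shape does the transition state take? It is endo, with the amide carbonyl group s-trans to the reacting C7-C1 double bond.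

How high is the barrier to this ring closure? No structure was relaxed in a solvent: each number there rests on single points at the gas-phase geometries and is set against the gas phase; energies are electronic, at B3LYP-D3(BJ)/def2-SVP, the barrier counted from the complex of the two partners; 0.5 kcal/mol or less counts as about the same. For this step the calculation finds a barrier of 15.3 kcal/mol in the gas phase. Acetonitrile lowers the barrier by 0.5 kcal/mol in the conductor-like model and lowers it by 1.1 kcal/mol in SMD: the first counts as about the same as in the gas phase. Toluene lowers the barrier by 0.2 kcal/mol in the conductor-like model and lowers it by 0.5 kcal/mol in SMD: both count as about the same as in the gas phase. In the conductor-like model the barrier comes out about the same in acetonitrile and in toluene: 0.3 kcal/mol apart. The charges are IAO charges. The labelled atoms are C2, S8 and O6 of the sulfine and C7 and C1 of the acrylamide: at them C2-C7 and O6-C1 form, and C2-S8 and C7-C1 drop to single bonds. At the transition state the labelled atoms bear 0.54 e less charge, signs aside, than at the reactant end of the path. Of every 100 steps computed alike whose labelled atoms bear over 0.10 e less charge, signs aside, at the transition state, acetonitrile in the conductor-like model lowers the barrier in 31, leaves it about the same in 35 and raises it in 34: this step is one of the 35 with about the same barrier; in SMD acetonitrile lowers this step's barrier. A basis as small as def2-SVP describes oxidised sulfur poorly. With the geometries unchanged, a better level, ωB97M-V/def2-TZVP, gives this step a gas-phase barrier of 23.2 kcal/mol.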